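Note to self: what can be said about this barrier before anything is computed for this molecule? Start with the drawings and see which bonds have to go.

The reactant is `CC(=O)[C@@H]1CN1C`, with labels `CC(=O)[C@H]1[N:4]([CH3:3])[CH2:7]1`. It has a three-membered ring made of N4, C7 and the stereocentre carbon that carries the acetyl group. N4 bears a methyl group, and C3 is its carbon. H3 sits on C3, H7 sits on C7. The products are `[CH2-][N+]1=C[C@H]1C(C)=O` and `[H][H]`. Whole reaction for reference: `CC(=O)[C@H]1[N:4]([CH3:3])[CH2:7]1>>CC(=O)[C@H]1[N+:4]([CH2-:3])=[CH:7]1.[H][H]`.

Reading the change off the drawings: C3-H3 breaks, C7-H7 breaks, and H3-H7 forms as the new bond of the hydrogen molecule that leaves. The ring stays closed. In the drawn product N4 carries a formal positive charge and is doubly bonded to C7, while C3 is left as a methylene end with a formal negative charge. One molecule goes in, two come out, and the two hydrogens come from carbons that are both attached to N4.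

How high is the climb for this molecule itself? Convention for these notes: what follows is electronic energy at ωB97M-V/def2-TZVP on geometries from B3LYP-D3(BJ)/def2-SVP in the gas phase wherever nothing else is named, with each barrier counted from the minimum at the reactant end of the path. For this loss of hydrogen the calculation finds a 91.3 kcal/mol barrier in electronic energy above the minimum at the reactant end of the path at ωB97M-V/def2-TZVP//B3LYP-D3(BJ)/def2-SVP in the gas phase. From end to end the path has a reaction energy of 79.4 kcal/mol in electronic energy between the minima at the two ends of the path at ωB97M-V/def2-TZVP//B3LYP-D3(BJ)/def2-SVP in the gas phase. On where the saddle point lies, this is a late transition state.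

Now back to the opening question: what was there to lean on beforehand? What do the members share?

The members of the class share this much: H3-H7 forms, C3-H3 and C7-H7 break, and C3-N4 changes its bond order, from one reactant molecule, in the data set of Grambow, Pattanaik and Green, computed anew at B3LYP-D3(BJ)/def2-SVP. Nothing else is shared by rule. The numbers of the class are counted over 35 of the reactions of this class from the data set of Grambow, Pattanaik and Green that we have computed anew, each with a path of our own that joins its two ends.

The anchor is a median barrier of the class of 89.1 kcal/mol in electronic energy above the minimum at the reactant end of the path. How did that work out for the present case? Here the class card's estimate of 89.0 kcal/mol for the barrier in electronic energy above the minimum at the reactant end of the path at ωB97M-V/def2-TZVP//B3LYP-D3(BJ)/def2-SVP in the gas phase, made without this reaction, came out 2.3 kcal/mol too low. How good is such an estimate over the set? The check by leaving out gives a mean absolute error of 5.1 kcal/mol for the card's own estimate of the barrier in electronic energy (the median of the other members), each member left out in turn. In the same check, for 49% of the members the left-out estimate lies within two kcal/mol of the calculated barrier.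

Lengths next. Where do the breaking bonds stand at the saddle points of the set? There is a median C3-H3 length of 1.89 Å at the transition states of the class and a median C7-H7 length of 1.72 Å. The spread for the second bond runs from a 10th-percentile C7-H7 length of 1.67 Å to a 90th-percentile C7-H7 length of 1.84 Å.

For this molecule, bond by bond. For the new bond, the class card's estimate of 0.90 Å for H3-H7 at the transition state, made without this reaction, came out 0.01 Å too long. For the bond at the methyl carbon, the class card's estimate of 1.88 Å for C3-H3 at the transition state, made without this reaction, came out 0.07 Å too short. For the bond at the ring carbon, the class card's estimate of 1.72 Å for C7-H7 at the transition state, made without this reaction, came out 0.01 Å too short. The optimised saddle point itself has 0.89 Å for H3-H7 and 1.95 Å for C3-H3 and 1.73 Å for C7-H7 at the transition state.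

Which of the two breaking bonds is stretched to the greater length? In the computed geometry C7-H7 at the transition state, 1.73 Å, is shorter than C3-H3, 1.95 Å. Length is one thing, progress another. For the latter, by bond order is meant the Wiberg bond order in the IAO basis, at B3LYP-D3(BJ)/def2-SVP. By that measure C3-H3 and C7-H7 are about equally far along at the transition state, and C7-H7 and H3-H7 are about equally far along at the transition state.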